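`[H]/N=[CH:8]/[C@@H:3](C)[C@@H:4](C)[N:6](C)O`

A: The ring in which the bonds change has four atoms, C3, C4, N6 and C8, and the reaction as drawn is `[H]/N=[CH:8]/[C@@H:3](C)[C@@H:4](C)[N:6](C)O>>C/[CH:3]=[CH:4]\C.[H]/N=[CH:8]/[N:6](C)O`.

B: Walk me round that ring in the reactant.

A: C8 is the carbon of the carbon-nitrogen double bond, and it is attached to C3. C3 carries a methyl group and is bonded to C4. C4 carries a methyl group too and is bonded to N6, which holds a methyl group and a hydroxy group. So three sides of the ring are bonds as drawn: C3-C8, C4-C3 and C4-N6. The fourth side, N6-C8, is open.

B: And on the other side of the arrow?

A: Two molecules, `C/[CH:3]=[CH:4]\C` and `[H]/N=[CH:8]/[N:6](C)O`. C3 and C4 leave with their methyl groups, joined by a double bond. C8 keeps its double bond to nitrogen and now carries N6 with its methyl and hydroxy groups.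

B: Which bonds have to change, then?

A: N6-C8 forms. C3-C8 breaks. C4-N6 breaks. C4-C3 rises to a double bond.

B: All four sides of the ring are involved. What stays as drawn?

A: The double bond at C8, the hydroxy group on N6 and the three methyl groups.

B: What do we need to ask of the four sides?

A: Two things. Where does the transition state lie along the path? And do the bonds change together or one after the other?

B: Settle the terms before any numbers.

A: By bond order is meant the Wiberg bond order in the IAO basis. Barriers are counted from the minimum at the reactant end of the path; unless something else is named they are given in electronic energy, in the gas phase, at B3LYP-D3(BJ)/def2-SVP.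

B: Begin with the open side and the two bonds that break. Where do they stand at the start of the stretch?

A: At 1% of the stretch of the path in which the bonds change the electronic energy at B3LYP-D3(BJ)/def2-SVP in the gas phase is 19.9 kcal/mol above the minimum at the reactant end of the path, with N6-C8 at 2.18 Å (bond order 0.13), C3-C8 at 1.53 Å (0.97), C4-N6 at 1.47 Å (0.95).

B: Now the saddle point. Where does it lie?

A: The transition state comes at 61% of the stretch of the path in which the bonds change, and judged by how far the bond changes have come, the transition state is central.

B: What do the three distances in the ring look like there?

A: At 61% of the stretch of the path in which the bonds change the electronic energy at B3LYP-D3(BJ)/def2-SVP in the gas phase is 64.6 kcal/mol above the minimum at the reactant end of the path, with N6-C8 at 1.51 Å (bond order 0.87), C3-C8 at 2.13 Å (0.37), C4-N6 at 1.78 Å (0.58).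

B: And how high is the whole climb?

A: The climb comes out as a barrier of 64.6 kcal/mol in electronic energy above the minimum at the reactant end of the path at B3LYP-D3(BJ)/def2-SVP in the gas phase. Beside it stands a barrier of 70.0 kcal/mol in electronic energy above the minimum at the reactant end of the path at ωB97M-V/def2-TZVP//B3LYP-D3(BJ)/def2-SVP in the gas phase.

B: Now the question of sequence. Which bond do we watch?

A: Along the path N6-C8 changes before C3-C8, and along the path C4-N6 lags behind N6-C8. Looking at the saddle point again, at the transition state, N6-C8 is further along than C4-N6.

B: Where does each bond reach its midpoint?

A: N6-C8 is half changed at 35% of the stretch of the path in which the bonds change; C3-C8 is half changed at 53% of that stretch; C4-N6 is half changed at 64% of that stretch. Along the path the bonds change in one stage.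

B: Look past the saddle point, then, at the same three distances near the close of the stretch.

A: At 99% of the stretch of the path in which the bonds change the electronic energy at B3LYP-D3(BJ)/def2-SVP in the gas phase is 30.9 kcal/mol above the minimum at the reactant end of the path, with N6-C8 at 1.40 Å (bond order 1.04), C3-C8 at 2.76 Å (0.01), C4-N6 at 2.39 Å (0.04). At 99% of that stretch the path is not yet at its end: the energy there lies 22.4 kcal/mol above the minimum at the product end of the path. The calculation gives a reaction energy of 8.5 kcal/mol in electronic energy between the minima at the two ends of the path at B3LYP-D3(BJ)/def2-SVP in the gas phase.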